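Could you walk me through what changes, bond by bond, when this imine turns into its isomer?

Begin with the groups on the left side, `C/[C:6]([CH3:2])=[CH:1]/[CH:5]=[N:4]/C1CCC1`: N4 carries a cyclobutyl group, and C6 carries two methyl groups, of which the one built on C2 holds the hydrogen H2. The right side is `C[C:6](=[CH2:2])/[CH:1]=[CH:5]\[NH:4]C1CCC1`.

The step drawn here, read from left to right, is a [1,5] sigmatropic shift of hydrogen from a methyl group, cis to the imine carbon and facing the lone pair of nitrogen, to the nitrogen of a 1-azadiene, giving a dienamine.

The molecule on the left is a neutral open-chain imine, and its nitrogen bears no hydrogen. The molecule on the right is a neutral dienamine, and its nitrogen bears one. The two ends of the shift, C2 and N4, are linked through C6, C1 and C5, the three atoms between them. New on the product side is the bond H2-N4, and the bond H2-C2 is gone. C2-C6 rises to a double bond, and so does C1-C5. C6-C1 drops to a single bond, and so does C5-N4. C2, a methyl carbon on the left, is a methylene end on the right. C5, the imine carbon on the left, is an alkene carbon on the right. As drawn in the product, C6 and N4 stand cis across the double bond C1-C5.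

Each reaction energy is the difference between the reactant and the product, each at its lowest located minimum: what the product side has, less what the reactant side has; the class is one in which one molecule becomes another; everything here is at B3LYP-D3(BJ)/def2-SVP in the gas phase, the geometries and harmonic frequencies too; each species counts as an ideal gas at 1 atm, 298.15 K. The electronic reaction energy of this step, 4.1 kcal/mol, becomes 5.1 kcal/mol in free energy: the correction amounts to +1.0 kcal/mol. By itself the entropy term is +0.4 kcal/mol: no molecule is gained or lost, so little free motion is traded for vibration or back; beside the entropy term stands +0.6 kcal/mol of zero-point energy and thermal enthalpy. Whatever the class, over 14,077 computed steps in which one molecule becomes another, the largest with 26 non-hydrogen atoms, around a median of 0.0 kcal/mol, four in five of the corrections lie from -1.7 kcal/mol to +2.8 kcal/mol; a step of an unknown class can go by its electronic reaction energy alone, give or take 2.8 kcal/mol. Set apart as this class, 71 counted steps show a median correction of +1.2 kcal/mol, with +0.7 kcal/mol to +2.0 kcal/mol for four in five; the step told here stands inside that range. Knowing the class sharpens the estimate: add 1.2 kcal/mol to the electronic reaction energy of a further step to reach the one in free energy, margin 0.8 kcal/mol, that range's farthest reach from its median; the two margins come from how far the corrections scatter; the error of the level itself is in neither. On this step the coarser rule adds nothing: 4.1 kcal/mol against 5.1 kcal/mol computed, 1.0 kcal/mol apart, inside the coarser rule's margin of 2.8 kcal/mol. With the class known, 4.1 kcal/mol plus 1.2 kcal/mol comes to 5.3 kcal/mol, which leaves 0.2 kcal/mol to the computed 5.1 kcal/mol, inside the class's margin of 0.8 kcal/mol; the nearer estimate is the class's.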